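`[CH2:4]=[O+:3][O-:1].Fc1cccc(C[OH:6])c1`

On the reacting atoms of this step sit two hydrogens at C4, which forms a bare methylene end, and a benzylic methylene group at O6, which also carries H6: `[CH2:4]=[O+:3][O-:1].Fc1cccc(C[OH:6])c1>>Fc1cccc(C[O:6][CH2:4][O:3][OH:1])c1`. The step drawn here, read from left to right, is an addition of the O-H bond of a single water or alcohol molecule across a carbonyl oxide, computed in the gas phase. The left side holds two molecules. One, `[CH2:4]=[O+:3][O-:1]`, is a chain of three heavy atoms, C4, O3 and O1, with a formal plus charge on O3 and a formal minus charge on O1. The other, `Fc1cccc(C[OH:6])c1`, is meta-fluorobenzyl alcohol: a benzene ring with a fluorine and, meta to it, the methylene group that bears the hydroxyl oxygen O6. The right side holds one molecule, `Fc1cccc(C[O:6][CH2:4][O:3][OH:1])c1`, an open chain that runs from the ring through the benzylic methylene to O6, C4, O3 and O1. It ends in a hydroperoxide group, with the former H6 on O1, and C4 carries the two oxygens O6 and O3. Two bonds are new, C4-O6 and O1-H6. One bond is gone, O6-H6, and H6 passes from O6 to O1. C4-O3 drops to a single bond. The product carries formal charges on neither O3 nor O1. The energies are electronic, in the gas phase; by reaction energy is meant the difference between the separate, relaxed molecules of the two sides; the geometries come from B3LYP-D3(BJ)/def2-SVP and stay the same at both levels. At M06-2X/def2-TZVP this step's reaction energy is -57.1 kcal/mol; at ωB97M-V/def2-TZVP it is -55.3 kcal/mol: the reaction energy shifts by +1.8 kcal/mol. Over 95 counted steps of this class, shifts run from +0.5 kcal/mol to +2.2 kcal/mol in eight cases of ten, with a median of +1.6 kcal/mol; this step, one of those counted, lies inside that span. As to a further step of the class, the class's rule gives that step's reaction energy at ωB97M-V/def2-TZVP as the one at M06-2X/def2-TZVP plus 1.6 kcal/mol, with a margin of 1.1 kcal/mol, as far as that span reaches from the median; what the margin covers is the shift's spread among the counted steps, not the error of either level. This step by the rule: -57.1 kcal/mol plus 1.6 kcal/mol comes to -55.5 kcal/mol; the calculation at ωB97M-V/def2-TZVP has -55.3 kcal/mol; the difference, 0.2 kcal/mol, is inside the margin.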